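Look at what is drawn before you think about anything else: `Clc1ccc([N:2]=[N+:4]=[N-:5])cc1.Cl[C:6]#[CH:9]>>Clc1ccc(-[n:2]2[n:4][n:5][c:6](Cl)[cH:9]2)cc1`. What sits on the reacting atoms? N2 carries the benzene ring, and that ring has a chlorine atom at the position opposite N2. N4 stands in the middle of the azide chain with the formal positive charge, and N5 stands at its end with the formal negative charge. On the other partner, C6 carries a chlorine atom and C9 carries a hydrogen atom.

Which bonds have to form? N2-C9 and N5-C6. Walk around the product and you count N2, N4, N5, C6 and C9, a ring of five atoms, with the chlorine atom still on C6 and the benzene ring still on N2.

The step drawn here, read from left to right, is a 1,3-dipolar cycloaddition of an azide to an alkyne.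

Now to the calculation. The saddle point and the minima on both sides were optimised once, at B3LYP-D3(BJ)/def2-SVP, and every other level you meet today is a single point on those structures. What you want to ask is plain: how high is the barrier, and how far does that number differ from level to level? Before any energy, you need the convention: the level is B3LYP-D3(BJ)/def2-SVP in the gas phase, the energies are given in electronic energy and a barrier is counted from the separated molecules, unless something else is named.

The optimised structures themselves come with a barrier of 16.2 kcal/mol at B3LYP-D3(BJ)/def2-SVP in the gas phase, in electronic energy, above the separated molecules. Next comes a second basis set, and a single point there yields a barrier of 14.2 kcal/mol at B3LYP-D3(BJ)/6-31G(d)//B3LYP-D3(BJ)/def2-SVP in the gas phase, in electronic energy, above the separated molecules. Staying on that basis set, a third level brings a barrier of 19.4 kcal/mol at B3LYP/6-31G(d)//B3LYP-D3(BJ)/def2-SVP in the gas phase, in electronic energy, above the separated molecules. A different functional, back on the original basis set, brings a barrier of 20.6 kcal/mol at ωB97X-D/def2-SVP//B3LYP-D3(BJ)/def2-SVP in the gas phase, in electronic energy, above the separated molecules.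

What about the product side? Here you start again from the optimised structures, with a reaction energy of -74.5 kcal/mol at B3LYP-D3(BJ)/def2-SVP in the gas phase, in electronic energy, between the separate, relaxed molecules of the two sides. The second basis set brings a reaction energy of -77.9 kcal/mol at B3LYP-D3(BJ)/6-31G(d)//B3LYP-D3(BJ)/def2-SVP in the gas phase, in electronic energy, between the separate, relaxed molecules of the two sides. The third level yields a reaction energy of -72.7 kcal/mol at B3LYP/6-31G(d)//B3LYP-D3(BJ)/def2-SVP in the gas phase, in electronic energy, between the separate, relaxed molecules of the two sides. The different functional comes to a reaction energy of -80.9 kcal/mol at ωB97X-D/def2-SVP//B3LYP-D3(BJ)/def2-SVP in the gas phase, in electronic energy, between the separate, relaxed molecules of the two sides.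

And how big is each shift in the barrier? Take the levels in the same order as before. For the second basis set, set against B3LYP-D3(BJ)/def2-SVP, B3LYP-D3(BJ)/6-31G(d)//B3LYP-D3(BJ)/def2-SVP lowers the barrier, counted from the separated molecules, by 2.0 kcal/mol; both barriers are in electronic energy in the gas phase. For the third level, set against B3LYP-D3(BJ)/def2-SVP, B3LYP/6-31G(d)//B3LYP-D3(BJ)/def2-SVP raises the barrier, counted from the separated molecules, by 3.2 kcal/mol; both barriers are in electronic energy in the gas phase. And for the different functional, set against B3LYP-D3(BJ)/def2-SVP, ωB97X-D/def2-SVP//B3LYP-D3(BJ)/def2-SVP raises the barrier, counted from the separated molecules, by 4.4 kcal/mol; both barriers are in electronic energy in the gas phase. Outside that comparison, ωB97M-V/def2-TZVP, which benchmarks usually find more accurate, gives this step a barrier of 21.4 kcal/mol and a reaction energy of -75.8 kcal/mol on the same geometries.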